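What changes in this step, and what sits on the atoms that react?

Read the groups off the drawing first: `C[B:3](C)[O:9][C:2](C1CC1)=[CH2:8].[CH2:5]=[O:7]>>C[B:3](C)[O:7][CH2:5][CH2:8][C:2](C1CC1)=[O:9]`.

The step drawn here, read from left to right, is an aldol addition of a boron enolate to an aldehyde over a ring of six in which boron passes from the enolate's oxygen to the aldehyde's.

On the left stand two molecules. The first, `[CH2:8]=[C:2]([O:9][B:3](C)C)C1CC1`, has a cyclopropyl group on C2. C2 is doubly bonded to the methylene end C8 and singly bonded to O9. O9 carries B3, and B3 bears two methyl groups. The second molecule, `[CH2:5]=[O:7]`, is formaldehyde: C5 carries two hydrogens and is doubly bonded to O7.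

On the right stands one molecule, `C[B:3](C)[O:7][CH2:5][CH2:8][C:2](=[O:9])C1CC1`. It is a ketone with its carbonyl group at C2-O9, and the cyclopropyl group sits on that carbonyl carbon. From C2 a chain of two methylene carbons, C8 and C5, runs out to O7, and O7 carries B3 with its two methyl groups.

Two bonds are new on this side. C8-C5 joins the methylene end of the enolate to the carbon of the aldehyde, and B3-O7 ties boron to the aldehyde's oxygen. O9-B3 is gone. C2-O9 rises to a double bond, while C8-C2 and O7-C5 each drop to a single bond.

Electronic energies in the gas phase are used throughout; a reaction energy is the difference between the separate, relaxed molecules of the two sides; the geometries come from B3LYP-D3(BJ)/def2-SVP and stay the same at both levels.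

The reaction energy of this step is -36.8 kcal/mol at M06-2X/def2-TZVP, -37.1 kcal/mol at ωB97M-V/def2-TZVP; the shift is -0.3 kcal/mol.

For this class (54 counted steps), the shift has its median at -0.7 kcal/mol; -1.0 kcal/mol to -0.2 kcal/mol holds eight of ten; this step is among those counted and lies inside that span.

Given a further step of the class, take 0.7 kcal/mol off the value at M06-2X/def2-TZVP, and the result estimates its reaction energy at ωB97M-V/def2-TZVP, usually to within 0.5 kcal/mol, as far as that span reaches from the median; such a margin covers the move from one level to the other and says nothing of the error left at the second.

For this step the rule yields -36.8 kcal/mol less 0.7 kcal/mol, that is -37.5 kcal/mol, where ωB97M-V/def2-TZVP gives -37.1 kcal/mol, a gap of 0.4 kcal/mol, inside the margin.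

How often such an estimate holds was counted on some computed cases of the class; for further cases it may hold less often.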